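`COCC[C:5](C)=[O+:3][BH-:8](C)C`

H8-C5 has to be made and B8-H8 has to be broken in the step `COCC[C:5](C)=[O+:3][BH-:8](C)C>>COCC[C@@H:5](C)[O:3][B:8](C)C`. The step drawn here, read from left to right, is a hydride shift from boron to carbon in the Lewis adduct of a borane and a carbonyl compound.

The reactant is a single neutral molecule that bears two formal charges, the plus charge on O3 and the minus charge on B8. Its C5 is double-bonded to O3 and carries a methyl group and a chain of two methylene groups ending in a methoxy group. B8 has four bonds: to O3, to H8 and to two methyl groups. The product is also a single neutral molecule, and no atom in it bears a formal charge. C5-O3 drops to a single bond. The oxygen O3 is singly bonded to C5 and to B8, and B8 has three bonds: to O3 and to two methyl groups. C5 now has four different substituents: the former H8, O3, the methyl group and the methoxy-bearing chain. It is a stereocentre, drawn with one defined configuration, and the drawing of the reactant has no stereocentre.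

Both levels are run on one set of geometries, from B3LYP-D3(BJ)/def2-SVP; the energies are electronic, in the gas phase; a reaction energy is the difference between the reactant and the product, each at its lowest located minimum. This step's reaction energy reads -42.3 kcal/mol at M06-2X/def2-TZVP and -40.3 kcal/mol at ωB97M-V/def2-TZVP: a shift of +2.0 kcal/mol. For this class (253 counted steps), shifts run from +1.8 kcal/mol to +2.6 kcal/mol in eight cases of ten, with a median of +2.2 kcal/mol; this step is among those counted and lies inside that span. With a further step of this class in hand, the reaction energy at ωB97M-V/def2-TZVP is estimated as the one at M06-2X/def2-TZVP plus 2.2 kcal/mol, allowing 0.4 kcal/mol, that span's farthest reach from its median; the margin tells how well the one level can stand in for the other in this class, not how accurate either is. Worked on this step, -42.3 kcal/mol plus 2.2 kcal/mol makes -40.1 kcal/mol; the value computed at ωB97M-V/def2-TZVP is -40.3 kcal/mol; 0.2 kcal/mol apart, inside the margin.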